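At the reactant end of the path two separate molecules lie side by side in a complex. One is `CC(=O)[C:8]#[N+:9][O-:1]`, in which the acetyl group hangs on C8, C8 is drawn with a triple bond to the positively charged N9, and N9 carries the negatively charged O1. The other is `CC/[CH:7]=[CH:6]/C=O`, an open chain in which the double bond C6-C7 has the aldehyde group on C6 and the ethyl group on C7. The product is `CC[C@H:7]1[O:1][N:9]=[C:8](C(C)=O)[C@@H:6]1C=O`, a ring of five atoms made up of O1, N9, C8, C6 and C7.

Setting the drawn structures against each other gives the list of changes. Two bonds form: C8-C6 forms between the two carbon atoms, and O1-C7 forms between oxygen and carbon. C8-N9 drops to a double bond. C6-C7 drops to a single bond. The acetyl, aldehyde and ethyl groups stay where they were, and the two hydrogen-bearing carbon atoms C6 and C7 become the stereocentres of the ring. The reacting atoms at the saddle point form a ring of five atoms.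

Several things are left open by the drawings. How many stages does the path have? Where on it does the transition state lie, and how high is it? How far has each of the two new bonds come at a given point?

Two conventions are needed at this stage. For the energies, the level is B3LYP-D3(BJ)/def2-SVP in the gas phase and the energies are given in electronic energy, unless something else is named; a barrier is counted from the complex of the two partners. For the bonds, the bond orders are of Wiberg's kind, in the IAO basis.

On the question of stages, the path runs in one stage. The place to look next is the region close to the top of the profile, with attention to the two distances that close the ring and to the bond order each has acquired there. In the calculation, 26% into the stretch of the path in which the bonds change, the electronic energy at B3LYP-D3(BJ)/def2-SVP in the gas phase stands at 13.8 kcal/mol above the complex of the two partners; C8-C6 is 2.28 Å long (bond order 0.20), O1-C7 is 2.44 Å long (0.16).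

The saddle point itself is located nearby: the transition state lies at 30% of the stretch of the path in which the bonds change. In terms of bond changes, judged by how far the bond changes have come, the transition state is early. Its height along this path is a barrier in electronic energy above the complex of the two partners at B3LYP-D3(BJ)/def2-SVP in the gas phase that comes to 13.9 kcal/mol. Single-point energies on the same geometries yield a barrier in electronic energy above the complex of the two partners at ωB97M-V/def2-TZVP//B3LYP-D3(BJ)/def2-SVP in the gas phase that comes to 16.1 kcal/mol.

How does each of the two new bonds progress beyond the saddle point? For the carbon-carbon bond, C8-C6 reaches half of its change at 46% of the stretch of the path in which the bonds change. For the oxygen-carbon bond, O1-C7 reaches half of its change at 56% of that stretch.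

What remains is the product end of the stretch, where the ring atoms are those of the drawn product and the same two contacts and the energy are again the quantities to inspect. There, 98% into the stretch of the path in which the bonds change, the electronic energy at B3LYP-D3(BJ)/def2-SVP in the gas phase stands at 28.1 kcal/mol below the complex of the two partners; C8-C6 is 1.55 Å long (bond order 0.94), O1-C7 is 1.63 Å long (0.81).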